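`C[C:6]([CH3:5])=[C:4](C)[CH-:7][N+:10]#[C:1]C#N>>C[C:6](=[CH2:5])/[C:4](C)=[CH:7]\[N:10]=[CH:1]\C#N`

`C[C:6]([CH3:5])=[C:4](C)[CH-:7][N+:10]#[C:1]c1cccc(C#N)c1>>C[C:6](=[CH2:5])/[C:4](C)=[CH:7]\[N:10]=[CH:1]\c1cccc(C#N)c1`

The pair shown is made of two reactions of a single class: each time, from left to right as drawn, a [1,6] shift of hydrogen from a methyl group, cis to the dipole on the far carbon of the vinyl group, to the nitrile carbon of a C-vinyl nitrile ylide, giving a 2-azatriene.

The two structures differ at one position: C1 carries a cyano group in the cyano member and a 3-cyanophenyl group in the 3-cyanophenyl member. On the left-hand side of each reaction, C1 is triply bonded to N10, which bears a formal positive charge, and N10 is joined to C7, which bears a formal negative charge. C7 is attached to C4, C4 is double-bonded to C6, and C6 carries the methyl group whose carbon is C5; H5 is one of the hydrogens of that methyl group. On the right-hand side stands an uncharged open chain with three double bonds, and C5 is now a terminal methylene carbon. For both members, H5-C1 forms and H5-C5 breaks. C5-C6 rises to a double bond, C4-C7 rises to a double bond, and C6-C4 drops to a single bond. The carbon-nitrogen triple bond at C1 appears as a double bond on the right-hand side, and the formal charges on N10 and C7 are gone. The changed group sits directly on C1, an atom whose bonds change, on both sides of the reaction; on the right-hand side, C1 carries the former H5 as well. In the 3-cyanophenyl member the ring is the part bonded to C1, and the ring's cyano group lies further off, at the meta position.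

Lower means further towards the negative; at 1.0 kcal/mol or less apart, two reaction energies are too close to call; for both members the reaction energy is taken between the reactant and the product, each at its lowest located minimum, right-hand side less left-hand side; structures are not part of the comparison: reactants and products are those optimised at B3LYP-D3(BJ)/def2-SVP for both levels; neither the kind of energy nor the medium changes: each number is an electronic reaction energy in the gas phase. At B3LYP-D3(BJ)/def2-SVP the reaction energy of the cyano member is -20.3 kcal/mol and that of the 3-cyanophenyl member -25.6 kcal/mol, so that the 3-cyanophenyl member lies 5.3 kcal/mol lower. At B3LYP-D3(BJ)/def2-TZVP, -21.1 kcal/mol is computed as the reaction energy of the cyano member, -25.9 kcal/mol as that of the 3-cyanophenyl member; the difference comes to 4.8 kcal/mol, and the lower value belongs to the 3-cyanophenyl member. The 3-cyanophenyl member's reaction energy less the cyano member's equals the energy of an exchange on paper, in which the 3-cyanophenyl member's reaction runs forwards and the cyano member's backwards. Between B3LYP-D3(BJ)/def2-SVP and B3LYP-D3(BJ)/def2-TZVP the shifts in reaction energy are -0.8 kcal/mol for the cyano member, -0.3 kcal/mol for the 3-cyanophenyl member; the difference reads -5.3 kcal/mol at B3LYP-D3(BJ)/def2-SVP and -4.8 kcal/mol at B3LYP-D3(BJ)/def2-TZVP and so changes by 0.5 kcal/mol. In this class, where 123 pairs of 113 reactions are counted, the median sizes are 0.7 kcal/mol for the shift of a reaction energy and 0.4 kcal/mol for the change of a difference; in eight pairs out of ten the change stays at 0.7 kcal/mol or less; a lower member can be named at B3LYP-D3(BJ)/def2-SVP in 88 pairs: at B3LYP-D3(BJ)/def2-TZVP the same member is lower in 77, the other in none, and the call is too close in 11; this pair is one of the pairs counted for the class. Looking ahead to the next pair of this class, take the difference at B3LYP-D3(BJ)/def2-TZVP to be its value at B3LYP-D3(BJ)/def2-SVP: within 0.7 kcal/mol of that value eight times out of ten; the lower member stays the lower in 77 of 88 pairs that can be ranked; a difference changes by 0.4 kcal/mol in the median, a reaction energy on its own shifts by 0.7 kcal/mol: more, though not twice as much; what is measured is the change of level, not the error of either level. In this pair the difference changes by 0.5 kcal/mol, within the rule's 0.7 kcal/mol; the 3-cyanophenyl member stays the lower member, at B3LYP-D3(BJ)/def2-SVP and at B3LYP-D3(BJ)/def2-TZVP.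

How often such an estimate holds was counted on some computed cases of the class; for further cases it may hold less often.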